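Student: Given only the drawn structures of `N=C(O)O` and `C=CC`, what would one guess for the saddle point of their ring closure, and how does that guess compare with the calculation?

Tutor: The forecaster thought at once of a four-centre addition of two double bonds. It reasoned that a thermal closure of this kind should be electronically disfavoured and that the barrier would therefore be high. The forecaster argued that the four-membered product would give little back in energy, and it expected this to keep the barrier up as well.

Before we go on, let me read the drawing itself. The whole step is `O[C:4](O)=[NH:1].C[CH:7]=[CH2:5]>>C[CH:7]1[C:4](O)(O)[NH:1][CH2:5]1`. C7 carries the methyl group and C5 is the methylene end of propene. C4 carries the two hydroxyl groups and is doubly bonded to N1. In the product `C[CH:7]1[CH2:5][NH:1][C:4]1(O)O` the bond C7-C4 forms and the bond C5-N1 forms, so a ring of four atoms closes. C7-C5 drops to a single bond, and C4-N1 drops to a single bond.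

Now the geometry that was guessed. The forecaster reasoned that the two hydroxyl groups should leave C4 ready to accept electron density from the alkene. It thought that the methyl group would make C7 the carbon able to carry positive character. The forecaster concluded that the C7-C4 contact should be the tighter of the two new contacts. It expected the C5-N1 contact to remain wider, since in the forecaster's view the nitrogen lone pair would engage the methylene end only once the carbon-carbon contact was established. The forecaster judged that both double bonds would be only partly given up, yet it held that the energy cost and the reorganisation of the geometry should place the transition state centrally.

On to the calculation, beginning with geometry. It gives C7-C4 at 2.12 Å and C5-N1 at 2.02 Å at the transition state. So the guess that C7-C4 would be the tighter of the two new contacts does not hold. A word on definitions: the bond orders are of Wiberg's kind, in the IAO basis and the charges are IAO charges, at B3LYP-D3(BJ)/def2-SVP on the data set's geometries. The calculation gives C7-C4 with a bond order of 0.31 at the transition state and C5-N1 with a bond order of 0.39. For the two former double bonds it gives C7-C5 with a bond order of 1.27 and C4-N1 with a bond order of 1.20. On how much of the change is made: the two forming bonds have made 36% of their change in bond order on average. The calculation also gives a synchronicity of 0.92 at the transition state.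

For the energies a convention is needed: the level is B3LYP-D3/TZVP in the gas phase and the energies are given in electronic energy, unless something else is named; a barrier is counted from the separate reactants, each as the data set optimised it on its own. The energies are the RGD1 data set's own, at B3LYP-D3/TZVP; the set assigned the saddle point to this reaction with a trained classifier and reports no path followed from it at a DFT level; bond orders and charges are ours, at B3LYP-D3(BJ)/def2-SVP on the data set's geometries. The calculation gives a barrier of 55.5 kcal/mol in electronic energy at B3LYP-D3/TZVP in the gas phase (above the separate reactants, each as the data set optimised it on its own). Between the two sides it gives a reaction energy of -10.4 kcal/mol in electronic energy at B3LYP-D3/TZVP in the gas phase (between the molecules of the two sides, each as the data set optimised it on its own). For the back reaction it gives a reverse barrier of 65.9 kcal/mol in electronic energy at B3LYP-D3/TZVP in the gas phase (above the product as the data set optimised it on its own).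

Now the verdicts, item by item. On the height of the climb: the blind forecast of 42.0 kcal/mol for the barrier in electronic energy at B3LYP-D3/TZVP in the gas phase (above the separate reactants, each as the data set optimised it on its own) came out 13.5 kcal/mol too low. On the carbon-carbon contact: the blind forecast of 2.02 Å for C7-C4 at the transition state came out 0.10 Å too short, which counts as a hit. On the carbon-nitrogen contact: the forecast of 2.25 Å for C5-N1 came out 0.23 Å too long. On where the saddle point stands between the two sides: the blind forecast that the transition state would be central does not hold: the saddle point is early. A second calculation, at the more reliable ωB97M-V/def2-TZVP//B3LYP-D3(BJ)/def2-SVP and with each molecule at its lowest located minimum, gives this step a forward barrier of 67.1 kcal/mol.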